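What sits on the reacting atoms? In `Br[c:1]1[cH:4][cH:8]o[cH:2]1` the ring is five-membered, its oxygen is joined to both C2 and C8, and the bromine stands on C1, next to C2. In `CNC(=O)[CH:7]=[CH2:5]` the methylamide carbonyl is attached to C7, while C5 is an unsubstituted methylene end.

Which bonds must change to reach `CNC(=O)[C@@H:7]1[C@@H:2]2O[C@@H:8]([CH:4]=[C:1]2Br)[CH2:5]1`? C8-C5 forms and C2-C7 forms. C8-C4 drops to a single bond, C1-C2 drops to a single bond, C5-C7 drops to a single bond, and C4-C1 rises to a double bond that keeps the bromine. The oxygen ends as a bridge between C2 and C8.

How high would one put the climb from the structures alone? The forecaster reasoned that the furan would give up its ring delocalisation reluctantly. It reasoned that the amide should help the alkene accept electrons, though as a weaker helper than an ester or a nitrile. The bromine was expected to make the ring a slightly poorer donor. For the energy of reaction, the forecaster argued that two new single bonds would be paid for in part by the lost delocalisation and by the oxygen-bridged bicycle.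

A convention comes before any energy: energies are given in electronic energy at ωB97M-V/def2-TZVP//B3LYP-D3(BJ)/def2-SVP in the gas phase, unless something else is named, and a barrier is counted from the separated molecules. For the exo saddle point, with the amide carbonyl s-cis to the reacting double bond beside it, the calculation finds an 18.6 kcal/mol barrier in electronic energy above the separated molecules at ωB97M-V/def2-TZVP//B3LYP-D3(BJ)/def2-SVP in the gas phase. On that height, the blind forecast of 21.0 kcal/mol for the barrier in electronic energy above the separated molecules at ωB97M-V/def2-TZVP//B3LYP-D3(BJ)/def2-SVP in the gas phase was 2.4 kcal/mol too high. The product side lies at a reaction energy of -18.5 kcal/mol in electronic energy between the separate, relaxed molecules of the two sides at ωB97M-V/def2-TZVP//B3LYP-D3(BJ)/def2-SVP in the gas phase. The blind forecast of -15.0 kcal/mol for the reaction energy in electronic energy between the separate, relaxed molecules of the two sides at ωB97M-V/def2-TZVP//B3LYP-D3(BJ)/def2-SVP in the gas phase was 3.5 kcal/mol too high.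

What does the same saddle point give from the other starting point? The two partners form a complex, and from there the result is a 24.6 kcal/mol barrier in electronic energy above the complex of the two partners at ωB97M-V/def2-TZVP//B3LYP-D3(BJ)/def2-SVP in the gas phase.

What do other levels give on the same geometries? Side by side, on the geometries optimised at B3LYP-D3(BJ)/def2-SVP, the saddle point's and those of the minima on both sides, the barrier in electronic energy above the separated molecules in the gas phase comes to 15.2 kcal/mol at B3LYP-D3(BJ)/def2-SVP, 18.7 kcal/mol at M06-2X/def2-TZVP, 11.4 kcal/mol at PBE0-D3(BJ)/def2-SVP, 14.0 kcal/mol at PBE0-D3(BJ)/def2-TZVP and 18.6 kcal/mol at ωB97M-V/def2-TZVP. Against the geometry's own level, going from B3LYP-D3(BJ)/def2-SVP to M06-2X/def2-TZVP//B3LYP-D3(BJ)/def2-SVP, in electronic energy in the gas phase, raises the barrier, counted from the separated molecules, by 3.5 kcal/mol. With the other functional in the same basis, going from B3LYP-D3(BJ)/def2-SVP to PBE0-D3(BJ)/def2-SVP//B3LYP-D3(BJ)/def2-SVP, in electronic energy in the gas phase, lowers the barrier, counted from the separated molecules, by 3.9 kcal/mol. In the triple-zeta basis, going from B3LYP-D3(BJ)/def2-SVP to PBE0-D3(BJ)/def2-TZVP//B3LYP-D3(BJ)/def2-SVP, in electronic energy in the gas phase, lowers the barrier, counted from the separated molecules, by 1.3 kcal/mol.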